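`C[C:5]#[N+:3][O-:4].c1ccc([C:7](c2ccccc2)=[S:6])cc1`

The bonds that have to be made are C5-S6 and O4-C7, in the reaction `C[C:5]#[N+:3][O-:4].c1ccc([C:7](c2ccccc2)=[S:6])cc1>>C[C:5]1=[N:3][O:4][C:7](c2ccccc2)(c2ccccc2)[S:6]1`. As drawn, from left to right, this step is a 1,3-dipolar cycloaddition of a nitrile oxide to a thiocarbonyl group. The left side holds two separate molecules. The nitrile oxide `C[C:5]#[N+:3][O-:4]` has its reacting atoms in the chain C5, N3, O4, with a methyl group on C5. C5 and N3 share a triple bond, N3 carries a formal positive charge, and O4, singly bonded to N3, carries a formal negative charge. The thiocarbonyl partner `[S:6]=[C:7](c1ccccc1)c1ccccc1` has a carbon, C7, doubly bonded to the sulfur S6, and C7 bears two phenyl rings. The right side holds one molecule, `C[C:5]1=[N:3][O:4][C:7](c2ccccc2)(c2ccccc2)[S:6]1`, with a five-membered ring of the atoms C5, N3, O4, C7 and S6, in that order. The new bond C5-S6 joins the carbon end of the nitrile oxide to the sulfur, and the new bond O4-C7 joins its oxygen end to the thiocarbonyl carbon. C5-N3 drops to a double bond, and S6-C7 drops to a single bond; neither pair of atoms comes apart. The formal charges on N3 and O4 are gone from the drawing of the product. In the ring, C5 bears the methyl group and is bonded to N3 and S6. C7 bears both phenyl rings and is bonded to O4 and S6, and it carries no hydrogen. A reaction energy is the difference between the separate, relaxed molecules of the two sides; the geometries come from B3LYP-D3(BJ)/def2-SVP and stay the same at both levels; the energies are electronic, in the gas phase. This step's reaction energy is -25.7 kcal/mol at B3LYP/def2-SVP and -33.6 kcal/mol at B3LYP-D3(BJ)/def2-SVP; that is a shift of -7.9 kcal/mol. Over 71 counted steps of this class, the median shift is -6.8 kcal/mol, with eight of ten between -7.9 kcal/mol and -5.3 kcal/mol; among those counted, this step lies at the lower end of that span. For a further step in this class, the reaction energy at B3LYP-D3(BJ)/def2-SVP is estimated as the one at B3LYP/def2-SVP less 6.8 kcal/mol, allowing 1.5 kcal/mol (how far that span reaches from its median); what the margin covers is the shift's spread among the counted steps, not the error of either level. For this step the rule yields -25.7 kcal/mol less 6.8 kcal/mol, that is -32.5 kcal/mol; the calculation at B3LYP-D3(BJ)/def2-SVP has -33.6 kcal/mol; the two values lie 1.1 kcal/mol apart, inside the margin. On the same geometries the more reliable ωB97M-V/def2-TZVP gives this step a reaction energy of -42.4 kcal/mol.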